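On seeing `Clc1cccc(/[CH:9]=[CH:1]\[O:8][CH2:5][C:7]#[CH:2])c1>>Clc1cccc([C@H:9]([CH:2]=[C:7]=[CH2:5])[CH:1]=[O:8])c1`, the forecaster thought of a shift across a six-atom array running from C9 through C1 and O8 to C5, then C7 and C2.

The step drawn here, read from left to right, is a propargyl Claisen-type [3,3]-sigmatropic rearrangement to an allene.

A synthetic chemist can read the change straight off the drawing. On the left, O8 is joined to C1 and to C5. C1 is double-bonded to C9, which carries the chlorophenyl ring, and C5 is joined to C7, which holds the triple bond to C2. On the right, C9-C2 forms and O8-C5 breaks. C1-O8 rises to a double bond, which gives the aldehyde group, and C9-C1 drops to a single bond. C5-C7 rises to a double bond, and C2, C7 and C5 make up the allene.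

Four things interest anyone planning to run this step: the height of the climb, the two changing distances and the look of the transition state. The forecaster thought the aryl group on C9 would stabilize the radical-like character developing at that carbon and would conjugate with the vinyl ether in the reactant. The chloro substituent was thought to be electronically mild. The forecaster reasoned that the terminal alkyne would have to bend toward allene geometry at the transition state, and that this bending would cost some energy. The forecaster judged the barrier from these points and committed to one figure.

The forecaster expected O8-C5 to be stretched at the transition state, since oxygen should leave readily and the developing aldehyde carbonyl should pull strongly. The forecaster argued that the forming C9-C2 bond should be long at that point, since an aryl group on the bond-forming carbon should make the transition state more dissociative. The forecaster concluded that the transition state should be early, since the forming bond should be so long and the aldehyde only partly developed.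

Now to the calculation, and to the climb. For the energies, unless something else is named, an energy here is an electronic energy at ωB97M-V/def2-TZVP on geometries from B3LYP-D3(BJ)/def2-SVP in the gas phase, and a barrier is counted from the minimum at the reactant end of the path. The step comes with a 33.3 kcal/mol barrier in electronic energy above the minimum at the reactant end of the path at ωB97M-V/def2-TZVP//B3LYP-D3(BJ)/def2-SVP in the gas phase. The blind forecast of 31.5 kcal/mol for the barrier in electronic energy above the minimum at the reactant end of the path at ωB97M-V/def2-TZVP//B3LYP-D3(BJ)/def2-SVP in the gas phase came out 1.8 kcal/mol too low, which counts as a hit. For the step from end to end, the calculation has a reaction energy in electronic energy between the minima at the two ends of the path at ωB97M-V/def2-TZVP//B3LYP-D3(BJ)/def2-SVP in the gas phase that comes to -18.9 kcal/mol.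

Next comes the saddle point itself, which has a single imaginary frequency of 413i cm-1. Of the stretching of the two forming and breaking bonds in the imaginary mode, O8-C5 makes up 52%.

The carbon-carbon end of the array is the place to start on the geometry. The finished product has a C9-C2 distance of 1.52 Å at the product end of the path, and the optimised saddle point has a C9-C2 distance of 2.36 Å at the transition state. The forecast of 2.22 Å for C9-C2 came out 0.14 Å too short, which counts as a hit.

At the oxygen end, the path opens with an O8-C5 distance of 1.42 Å at the reactant end of the path and arrives at an O8-C5 distance of 1.92 Å at the transition state. The forecast of 1.95 Å for O8-C5 came out 0.03 Å too long, which counts as a hit.

How far have the bonds come by this point? The bond orders are of Wiberg's kind, in the IAO basis and the charges are IAO charges, at B3LYP-D3(BJ)/def2-SVP. The saddle point structure has a bond order of 0.25 for C9-C2 at the transition state and a bond order of 0.43 for O8-C5. The bonds in between carry a bond order of 1.40 for C1-O8 and a bond order of 1.45 for C9-C1, and then a bond order of 1.39 for C5-C7 and a bond order of 2.48 for C7-C2.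

The atoms of the breaking bond are worth a look too. The oxygen goes from O8 with a charge of -0.32 e at the reactant end of the path to O8 with a charge of -0.41 e at the transition state. Its carbon partner goes from C5 with a charge of -0.05 e at the reactant end of the path to C5 with a charge of -0.14 e at the transition state.

Along the path the bonds change in one stage. Along the path C9-C2 lags behind O8-C5. In numbers, C9-C2 has made 26% of its change in bond order at the transition state, and O8-C5 has made 54% of its change in bond order. The computed structure has a synchronicity of 0.65 at the transition state. The two forming and breaking bonds have made 40% of their change in bond order on average at the transition state. The blind forecast that the transition state would be early holds: this is an early transition state.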